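`C[Si:4](C)(C)[N:2]1CCC[C:9]1=[O:5]>>C[Si:4](C)(C)[O:5][C:9]1=[N:2]CCC1`

`C[Si:4](C)(C)[N:2]1CC[C@H](CC#N)[C:9]1=[O:5]>>C[Si:4](C)(C)[O:5][C:9]1=[N:2]CC[C@@H]1CC#N`

The two reactions drawn here belong to one class: read from left to right, each is a 1,3-shift of a silyl group from nitrogen to oxygen.

What stays the same in both reactions is the working end of the molecule. Each starting material is a lactam, a ring of five atoms in which the carbonyl carbon C9 is joined to the ring nitrogen N2 and double-bonded to O5. A trimethylsilyl group is attached to N2 through its silicon, Si4, and the three methyl groups stay on Si4 throughout. In both reactions the Si4-O5 bond forms and the Si4-N2 bond breaks. N2-C9 rises to a double bond, and C9-O5 drops to a single bond.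

The hydrogen member is the plain lactam: the other three ring atoms are all methylene carbons. The cyanomethyl member differs in one group. A cyanomethyl group replaces one hydrogen on the ring carbon directly bonded to C9. That carbon is next to a reacting atom, and it neither gains nor loses a bond in the drawing.

Each product is a silyl imidate: the ring of five atoms stays closed, and the trimethylsilyl group stands on O5, outside the ring. In the cyanomethyl member's product, the cyanomethyl group is still on the carbon next to C9.

Both media use one set of geometries, optimised in the gas phase; the barriers are given in electronic energy, all of them at B3LYP-D3(BJ)/def2-SVP; which barrier is the lower is said only for gaps over 1.0 kcal/mol; a barrier means, for both members, the height above the reactant at its lowest located minimum.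

In the gas phase the barrier is 27.6 kcal/mol for the hydrogen member and 28.9 kcal/mol for the cyanomethyl member: the two lie 1.3 kcal/mol apart, and the hydrogen member has the lower barrier.

For the hydrogen member the barrier in a conductor-like polarizable continuum model of toluene is 28.4 kcal/mol, for the cyanomethyl member it is 29.3 kcal/mol; with 0.9 kcal/mol between the two, the barriers are too close to call.

The change from the gas phase to the conductor-like model of toluene moves the hydrogen member's barrier by +0.8 kcal/mol and the cyanomethyl member's by +0.4 kcal/mol: the gap (the cyanomethyl member's barrier less the hydrogen member's) goes from +1.3 kcal/mol to +0.9 kcal/mol and so moves by 0.4 kcal/mol.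

Among 244 counted pairs that 171 reactions of the class form, by size, the median move is 0.4 kcal/mol for a barrier and 0.1 kcal/mol for a gap, and eight gaps of ten move by 0.3 kcal/mol or less; where the gap is called in the gas phase, in 162 pairs, the order holds in the conductor-like model of toluene in 155, turns in none and is too close to call in 7; this pair is one of those counted.

If a further pair of this class is in question, the gap in the gas phase carries over to the conductor-like model of toluene as it is, within 0.3 kcal/mol in eight cases of ten; a single barrier is another matter: its median move, 0.4 kcal/mol, is at least twice the gap's, 0.1 kcal/mol; none of these numbers says how accurate the continuum model is.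

The gap of this pair moves by 0.4 kcal/mol, which lies beyond the 0.3 kcal/mol that covers eight cases of ten; the pair's order, called in the gas phase, comes too close to call in the conductor-like model of toluene.

How often such an estimate holds was counted on some computed cases of the class; for further cases it may hold less often.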